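Start with `C[C@@H]1C[CH2:6][N:9]([C:3]([C@@H:4](CC(N2CCN(C(c3ccc(F)cc3)c3ccc(F)cc3)CC2)=[O:7])[NH2:2])=[O:5])[CH2:1]1`, compound P. At the far end, two para-fluorophenyl rings share one carbon, and that carbon sits on a nitrogen of a piperazine ring. The opposite ring nitrogen is acylated by the carbonyl that holds O7, and from that carbonyl a methylene leads to C4, which bears the amino group with N2 and H2. C4 is bonded to C3, and C3 holds O5 and N9. That is the moving part: N9 sits in a five-membered ring between the methylenes C6 and C1, and a methyl group hangs on the ring carbon beside C1.

Now `COc1ccc(OC[C@@H:12]2c3occc3C[CH2:11][N:10]2[C:13](=[O:14])[c:16]2cc(Cl)cc[cH:15]2)cc1`, compound Q. From the methoxy end, a para-substituted benzene ring leads through an ether oxygen and a methylene to C12. C12 belongs to a six-membered ring fused to a furan, and it is bonded to N10, whose other ring neighbour is the methylene C11. N10 is bonded to C13, which holds O14 and C16, the attachment carbon of a meta-chlorophenyl ring.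

Both walks stop at the same kind of joint. Behind both geometries and energies stands a neural network potential named OrbMol v2. Here is what that joint does. Each shows a rotation about the bond from carbon to nitrogen in a tertiary amide. In both drawings the amide nitrogen is a ring member, both its carbon neighbours lie in that ring, and the carbonyl stays outside it. At the acyl carbon, compound P has the saturated C4 and compound Q has the aromatic C16. On the nitrogen, compound P has two methylenes, while compound Q has one methylene and the branched C12. These molecules differ in more than the groups beside the axis.

Follow compound P first. C6 and C1 of compound P trade places: C6 is on the side of O5 at the outset, C1 at the finish. At the top both groups on N9 of compound P lean toward O5, one on each face of the carbonyl plane. The torsion O5-C3-N9-C6 of compound P reads 57° at the top, against about 0° at the outset and about 165° at the finish, and the torsion O5-C3-N9-C1 of compound P reads -59° at the top, against about -170° at the outset and about -5° at the finish. C3-N9 of compound P is 1.35 Å at the outset, 1.44 Å at the top and 1.36 Å at the finish. The total of the bond angles around N9 of compound P moves from 359° through about 330° at the top to 359°. At the top C3-O5 of compound P comes to 1.20 Å; it is 1.23 Å at the outset and 1.23 Å at the finish. Now look away from the joint, toward the amino end. The contact H2···O7 of compound P goes from 2.8 Å at the outset to 2.4 Å at the top and to 2.3 Å at the finish. A turn about C3-C4 of compound P comes with the motion, and the torsion N9-C3-C4-N2 of compound P reads 176° at the top, against about -170° at the outset and about 130° at the finish. The scale is gas-phase electronic energy, from the starting minimum. Getting over the top costs a barrier of 16.3 kcal/mol for compound P. A single starting conformer stands behind each barrier. The end of compound P lies 6.6 kcal/mol above the start. The ledger ends with a barrier of 9.7 kcal/mol for the way back of compound P.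

Same order for the second drawing. C12 and C11 of compound Q trade places: C12 is on the side of O14 at the outset, C11 at the finish. At the top both groups on N10 of compound Q lean toward O14, one on each face of the carbonyl plane. The torsion O14-C13-N10-C11 of compound Q goes from about 130° at the outset to 47° at the top and to about 10° at the finish, and the dihedral angle O14-C13-N10-C12 of compound Q moves from about -10° through -77° at the top to about -125°. C13-N10 of compound Q reads 1.44 Å at the top, against 1.39 Å at the outset and 1.40 Å at the finish. The sum of the three bond angles at N10 of compound Q is 348° at the outset, about 330° at the top and 344° at the finish. C13-O14 of compound Q stays at 1.21 Å throughout. The group joined through C13-C16 of compound Q turns as well, and at the top the twist about C13-C16 (zero when flat) of compound Q comes to about 5°; it is about 30° at the outset and about 40° at the finish. C13-C16 of compound Q goes from 1.50 Å at the outset to 1.49 Å at the top and to 1.50 Å at the finish. The tally here opens with a climb of 4.8 kcal/mol to the saddle point for compound Q. Counted from the start, the final form of compound Q is 3.1 kcal/mol higher. Then comes a barrier of 1.7 kcal/mol for the way back of compound Q.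

Two footnotes for my notebook. The potential approximates ωB97M-V/def2-TZVPD. Next footnote. A single way over the top was found per molecule, and others may exist. Now the side-by-side. The barrier of compound P is 11.5 kcal/mol higher than that of compound Q.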